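Which groups sit on or next to the reacting atoms in `Br[C:9]#[N+:2][O-:7].O=C1CC[CH:1]=[C:8]1Br>>O=C1CC[C@@H:1]2[C:9](Br)=[N:2][O:7][C@:8]12Br`? In the open-chain partner, C9 carries a bromine atom and a triple bond to N2, and N2 carries O7. The drawing puts a formal positive charge on N2 and a formal negative charge on O7. In the ring partner, C1 and C8 share a double bond inside a five-membered carbon ring. C8 carries a bromine atom and stands next to the ketone carbon, whose oxygen lies outside the ring. C1 carries one hydrogen atom and stands next to a methylene group of the ring.

Which atoms of the two partners end up bonded to each other? In the product, C9 is bonded to C1 and O7 is bonded to C8. So the carbon end of the open-chain partner reaches the hydrogen-bearing alkene carbon, and the oxygen end reaches the bromine-bearing one.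

What happens to the bonds already present? C1-C8 drops to a single bond, and C9-N2 drops to a double bond. Each bromine atom stays on the carbon that carried it, and the ketone group stays as drawn. C8 now carries bromine, O7, C1 and the ketone carbon, while C1 carries hydrogen, C9, C8 and a methylene carbon. Both are drawn as stereocentres in the product, and the two rings of the product share the bond between these atoms.

What shape do the reacting atoms take on the way? At the transition state, C1, C8, O7, N2 and C9 form one ring.

How high is the barrier of this step?

No structure was relaxed in a solvent: each number there rests on single points at the gas-phase geometries and is set against the gas phase; energies are electronic, at B3LYP-D3(BJ)/def2-SVP, the barrier counted from the complex of the two partners; 0.5 kcal/mol or less counts as about the same. For these two partners the calculation finds a barrier of 14.6 kcal/mol in the gas phase.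

The conductor-like model lowers the barrier by 1.6 kcal/mol in acetonitrile and lowers it by 0.6 kcal/mol in toluene. SMD lowers the barrier by 2.0 kcal/mol in acetonitrile and lowers it by 0.7 kcal/mol in toluene. The conductor-like model and SMD lie within 0.5 kcal/mol of each other in the barrier, for each solvent.

By charge is meant the IAO charge. The labelled atoms are C1 and C8 of the ring alkene with C9, N2 and O7 of the open-chain partner; at them C9-C1 and O7-C8 form, C1-C8 drops to a single bond and C9-N2 drops to a double bond. Signs aside, the labelled atoms bear 0.19 e less charge at the transition state than at the reactant end of the path. In every 100 steps computed alike whose labelled atoms bear over 0.10 e less charge, signs aside, at the transition state, acetonitrile in the conductor-like model lowers the barrier in 31, raises it in 33 and leaves it about the same in 36: this step belongs to the 31 with the lower barrier; in SMD acetonitrile lowers this step's barrier.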